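Which bonds have to break across `C[C:6]1(C)[C:4](=O)[O:1][C@H:3]1C(=O)C(F)(F)F>>C[C:6](C)=[C:4]=O.O=C(C(F)(F)F)[CH:3]=[O:1]`, and what stands on each side of the arrow?

The step drawn here, read from left to right, is a [2+2] cycloreversion of a beta-lactone to a ketene and a carbonyl compound.

C6-C3 breaks and O1-C4 breaks. The lactone on the left, `C[C:6]1(C)[C:4](=O)[O:1][C@H:3]1C(=O)C(F)(F)F`, has a ring of four atoms: three carbons and one oxygen. Going round that ring, O1 links C3 to the carbonyl carbon C4, C4 is bonded to C6, and C6 is bonded back to C3. C6 carries two methyl groups. C3 carries one hydrogen and a trifluoroacetyl group, and it is the stereocentre of the drawing. The right side holds two separate molecules and no ring. One of them is dimethylketene, `C[C:6](C)=[C:4]=O`. In it, C6-C4 rises to a double bond, and C4 is also doubly bonded to its oxygen, with C6 bearing the two methyl groups. The other is a keto aldehyde, `[O:1]=[CH:3]C(=O)C(F)(F)F`. In it, C3-O1 rises to a double bond. C3 is now the aldehyde carbon, with its hydrogen, and it is bonded to a ketone carbonyl carbon that bears the trifluoromethyl group.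

Both levels are run on one set of geometries, from B3LYP-D3(BJ)/def2-SVP; the comparison is of electronic energies in the gas phase; each reaction energy is taken between the separate, relaxed molecules of the two sides. For this step the calculation gives a reaction energy of 39.6 kcal/mol at M06-2X/def2-TZVP and of 41.5 kcal/mol at ωB97M-V/def2-TZVP: a shift of +1.9 kcal/mol. In this class, with 167 steps counted, the median shift is +1.6 kcal/mol, with eight of ten between +1.0 kcal/mol and +2.1 kcal/mol; this step is among those counted and lies inside that span. Given a further step of the class, the estimate of the reaction energy at ωB97M-V/def2-TZVP is the value at M06-2X/def2-TZVP plus 1.6 kcal/mol, usually to within 0.6 kcal/mol (how far the span above reaches from its median); that margin is on the change of level alone. This step by the rule: 39.6 kcal/mol plus 1.6 kcal/mol comes to 41.2 kcal/mol, where ωB97M-V/def2-TZVP gives 41.5 kcal/mol; 0.3 kcal/mol apart, inside the margin.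

How often such an estimate holds was counted on some computed cases of the class; for further cases it may hold less often.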